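Which bonds have to be made and broken, label by label, in `CC[CH:5]=[N+:6]=[N-:7].CCN(C)[C:4]#[N:2]>>CCN(C)[C:4]1=[N:2][N:7]=[N:6][C@@H:5]1CC`? The step drawn here, read from left to right, is a 1,3-dipolar cycloaddition of a diazo compound to a nitrile. Two bonds form: C5-C4 and N7-N2. Does any bond break outright? None does: every atom bonded on the left stays bonded to the same neighbours on the right.

Now look at the two molecules. On the left you have the diazo compound, `CC[CH:5]=[N+:6]=[N-:7]`. Its carbon, C5, bears one hydrogen and an ethyl group. C5 is joined by a double bond to N6, and N6 by a double bond to the end nitrogen, N7. As drawn, N6 carries a formal plus charge and N7 a formal minus charge. Its partner is the nitrile, `CCN(C)[C:4]#[N:2]`. The nitrile carbon, C4, is joined by a triple bond to N2, and N2 has no other neighbour. The second neighbour of C4 is an amine nitrogen bearing a methyl group and an ethyl group.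

Which ends meet? The diazo carbon C5 meets the nitrile carbon C4, and the end nitrogen N7 meets the nitrile nitrogen N2. C5-N6 drops to a single bond. C4-N2, a triple bond on the left, is a double bond on the right. N6-N7 is drawn as a double bond on both sides.

And what is new in the product, `CC[C@H:5]1[N:6]=[N:7][N:2]=[C:4]1N(C)CC`? You now have a five-membered ring of C4, N2, N7, N6 and C5, with no formal charges. C5 bears its hydrogen, its ethyl group and two ring neighbours, and it is drawn as a stereocentre of defined configuration. C4 bears the amine nitrogen outside the ring.

Barriers from the separated molecules, in electronic energy, in the gas phase, on geometries optimised at B3LYP-D3(BJ)/def2-SVP. 20.6 kcal/mol at M06-2X/def2-TZVP, 18.5 kcal/mol at ωB97M-V/def2-TZVP: this step's barrier moves by -2.1 kcal/mol between the two. In its class, 44 steps computed alike, the same change comes to -1.7 kcal/mol in the median and to between -2.8 kcal/mol and -1.0 kcal/mol in eight of ten: this step lies inside that span. Add the class's median to a barrier at M06-2X/def2-TZVP: in eight of ten or more of these steps the sum lay within 1.1 kcal/mol of the barrier at ωB97M-V/def2-TZVP; on a next step of the class allow for as much. For this step the sum is 18.9 kcal/mol and the barrier at ωB97M-V/def2-TZVP 18.5 kcal/mol: 0.4 kcal/mol apart, within the allowance; with nothing added the two barriers lie 2.1 kcal/mol apart; this step is one of the 44 steps counted.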